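`CC(C)[C:4](C)=[C:8]=O.CC(C)[CH:6]=[O:9]>>CC(C)[C@@:4]1(C)[C:8](=O)[O:9][C@@H:6]1C(C)C`

`CC(C)[C:4](C)=[C:8]=O.COC(=O)[CH:6]=[O:9]>>COC(=O)[C@H:6]1[C@:4](C)(C(C)C)[C:8](=O)[O:9]1`

One class holds both reactions shown: taken from left to right as drawn, either one is a [2+2] cycloaddition of a ketene with a carbonyl compound to a beta-lactone.

In both reactions the left-hand side holds the same ketene, in which C4 carries a methyl and an isopropyl group and is doubly bonded to C8. The partner on that side is in each case an aldehyde, with its carbonyl group between C6 and O9. The right-hand side of each reaction is a single molecule, a beta-lactone, whose four-membered ring runs through C4, C8, O9 and C6. That side has two bonds that the left-hand side lacks, C4-C6 and C8-O9, and these join the two molecules at both ends. C4-C8 drops to a single bond, and C6-O9 drops to a single bond. The one group that is changed is an isopropyl group in the isopropyl member and a methoxycarbonyl group in the methoxycarbonyl member. On the left-hand side it sits on the aldehyde carbon C6. On the right-hand side it sits on the same atom, now a ring carbon bonded to C4 and O9. The changed group therefore stands directly on an atom whose bonds change, and next to O9 and C4.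

Gas phase and electronic energy are common to the four reaction energies; a difference of 1.0 kcal/mol or less is too close to call; above that, the lower reaction energy is the more negative or less positive one; the same structures, those optimised at B3LYP-D3(BJ)/def2-SVP, are used at both levels; both reaction energies are defined alike: the difference between the separate, relaxed molecules of the two sides, with the left-hand side subtracted.

At B3LYP-D3(BJ)/def2-SVP the isopropyl member shows a reaction energy of -35.0 kcal/mol, the methoxycarbonyl member one of -40.6 kcal/mol; the methoxycarbonyl member's reaction energy is the lower of the two, by 5.6 kcal/mol.

The isopropyl member has a reaction energy of -28.3 kcal/mol at B3LYP-D3(BJ)/def2-TZVP, the methoxycarbonyl member one of -33.4 kcal/mol; the difference comes to 5.1 kcal/mol, and the lower value belongs to the methoxycarbonyl member.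

Run the methoxycarbonyl member's reaction forwards and the isopropyl member's backwards, on paper: the energy of that exchange is the methoxycarbonyl member's reaction energy less the isopropyl member's.

Between B3LYP-D3(BJ)/def2-SVP and B3LYP-D3(BJ)/def2-TZVP the shifts in reaction energy are +6.7 kcal/mol for the isopropyl member, +7.2 kcal/mol for the methoxycarbonyl member; with its sign, the difference is -5.6 kcal/mol before and -5.1 kcal/mol after the change, 0.5 kcal/mol apart.

From 357 reactions of this class 461 pairs were formed and counted: the median sizes are 6.2 kcal/mol for the shift of a reaction energy and 0.4 kcal/mol for the change of a difference; in eight pairs out of ten the change stays at 1.1 kcal/mol or less; for the 393 pairs that can be ranked at B3LYP-D3(BJ)/def2-SVP, the ranking at B3LYP-D3(BJ)/def2-TZVP is the same in 382, reversed in none and too close to call in 11; that count includes this pair.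

For a pair of the class that was not counted, take the difference as it stands at B3LYP-D3(BJ)/def2-SVP and use that value at B3LYP-D3(BJ)/def2-TZVP: eight pairs out of ten stay within 1.1 kcal/mol; in 382 of the 393 ranked pairs the lower member stays the same; one reaction energy alone shifts by 6.2 kcal/mol in the median, at least double the 0.4 kcal/mol of a difference; the counts compare one setting with the other and give no verdict on either level.

Carried over unchanged, this pair's difference would be off by 0.5 kcal/mol, within the 1.1 kcal/mol allowed; at B3LYP-D3(BJ)/def2-SVP as at B3LYP-D3(BJ)/def2-TZVP, the lower reaction energy belongs to the methoxycarbonyl member.

How often such an estimate holds was counted on some computed cases of the class; for further cases it may hold less often.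

The reaction energies are better taken from ωB97M-V/def2-TZVP, which on the same geometries gives -36.5 kcal/mol for the isopropyl member and -41.4 kcal/mol for the methoxycarbonyl member.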